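Let us begin with what the drawing gives us, before any energy goes on the board. The reaction we take as our reference is `c1ccc([C:9]([CH:8]=[C:7]=[O:3])=[O:1])cc1.[CH2:10]=[O:2]>>c1ccc([C:9]2=[CH:8][C:7](=[O:3])[O:2][CH2:10][O:1]2)cc1`. In `[O:3]=[C:7]=[CH:8][C:9](=[O:1])c1ccccc1` a phenyl group and O1 sit on C9, a lone hydrogen sits on C8, and O3 sits on C7 at the end of the chain. The small partner, `[CH2:10]=[O:2]`, carries two hydrogens on C10 and has O2 as its other end. Two new bonds must form, O1-C10 and C7-O2. Along the chain, O1-C9 drops to a single bond, C9-C8 rises to a double bond and C8-C7 drops to a single bond, while C10-O2 drops to a single bond in the small partner. The product, `O=C1C=C(c2ccccc2)OCO1`, has a six-membered ring.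

Now we change one thing. In the other member the small partner is `COC(=O)[CH:10]=[O:2]`: a methoxycarbonyl group stands on C10 in the place of one hydrogen. C10 is where the new bond O1-C10 forms, so the group sits directly on an atom that gains a bond. The other new bond, C7-O2, starts from O2, the neighbour of C10.

That leaves us with three questions on the board. What happens to the barrier? How far has each new bond come at each transition state? Where does each step end?

What follows is electronic energy at ωB97M-V/def2-TZVP on geometries from B3LYP-D3(BJ)/def2-SVP in the gas phase wherever nothing else is named, with each barrier counted from the separated molecules. For the barrier, going from the hydrogen member to the methoxycarbonyl member raises the barrier in electronic energy above the separated molecules at ωB97M-V/def2-TZVP//B3LYP-D3(BJ)/def2-SVP in the gas phase by 1.5 kcal/mol, from 3.0 kcal/mol to 4.5 kcal/mol.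

Now we look at the two transition states, and we need our convention for counting bonds. The bond orders are of Wiberg's kind, in the IAO basis, at B3LYP-D3(BJ)/def2-SVP. The group stands on C10. The bond to ask about next is O1-C10. How far has it come in each member? The share of its change in bond order that O1-C10 has made at the transition state of the hydrogen member, 15%, is smaller than that at the transition state of the methoxycarbonyl member, 21%.

Then we turn to the other new bond, C7-O2, and to how evenly the pair changes. The two members are about the same in the share of its change in bond order that C7-O2 has made and the synchronicity, all at the transition state. Which of the two bonds is further along inside each member? C7-O2 and O1-C10 are about equally far along at the transition state of the hydrogen member, and at the transition state of the methoxycarbonyl member, O1-C10 and C7-O2 are about equally far along. Taking the pair of new bonds in each member, the two forming bonds have made 16% of their change in bond order on average at the transition state of the hydrogen member, and the two forming bonds have made 21% of their change in bond order on average at the transition state of the methoxycarbonyl member.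

Where does that put the saddle point on the path? The transition state is early in both members.

We still have the end of the step to write down, from the separate molecules on the left of the arrow to the ring on the right. The reaction energy in electronic energy between the separate, relaxed molecules of the two sides at ωB97M-V/def2-TZVP//B3LYP-D3(BJ)/def2-SVP in the gas phase for the hydrogen member, -35.2 kcal/mol, is lower than that for the methoxycarbonyl member, -33.5 kcal/mol.

One more pair of barriers goes on the board, from the calculation that supplied the geometries: the barrier in electronic energy above the separated molecules at B3LYP-D3(BJ)/def2-SVP in the gas phase for the hydrogen member, -2.1 kcal/mol, and that for the methoxycarbonyl member, -1.8 kcal/mol, are about the same.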